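`Fc1ccccc1[C:2](=[O:1])[SiH3:5]`

Start with what the drawing settles. C2 is a carbonyl carbon that carries a silyl group and an aromatic ring, and the ring bears a fluorine on the atom next to its point of attachment. O1 is bonded to C2 alone. The step is `Fc1ccccc1[C:2](=[O:1])[SiH3:5]>>Fc1ccccc1[C:2][O:1][SiH3:5]`. The step drawn here, read from left to right, is a 1,2-shift of silicon from carbon to oxygen in an acylsilane. Si5-O1 forms and Si5-C2 breaks, and C2-O1 drops to a single bond. On the right, C2 is left with only the ring and the oxygen.

What would that cost? The forecaster reasoned that a silicon-oxygen bond should be a good trade for a silicon-carbon bond. It reasoned that turning the carbonyl group into a divalent carbon would cost far more, so the step should be clearly uphill. It expected donation from the oxygen lone pair and delocalization into the ring to moderate that cost. The fluorine was thought to have a small net effect. The forecaster argued that the barrier must exceed the reaction energy. It pictured silicon bridging C2 and O1 at the saddle point, and it expected the breakup of the carbonyl pi system there to be demanding. It thought silicon's bridging and the conjugation with the ring would lower the barrier somewhat.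

How high is the saddle point, then, and counted how? Those terms need fixing first: the level is ωB97M-V/def2-TZVP//B3LYP-D3(BJ)/def2-SVP in the gas phase and the energies are given in electronic energy, unless something else is named; a barrier is counted from the reactant at its lowest located minimum. The calculation arrives at a barrier of 29.6 kcal/mol in electronic energy above the reactant at its lowest located minimum at ωB97M-V/def2-TZVP//B3LYP-D3(BJ)/def2-SVP in the gas phase. The blind forecast of 38.0 kcal/mol for the barrier in electronic energy above the reactant at its lowest located minimum at ωB97M-V/def2-TZVP//B3LYP-D3(BJ)/def2-SVP in the gas phase was 8.4 kcal/mol too high.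

How firmly does that figure stand when the method alone changes? Keeping the structures of the saddle point and of the minima on both sides as B3LYP-D3(BJ)/def2-SVP gave them, the barrier in electronic energy above the reactant at its lowest located minimum in the gas phase is 36.6 kcal/mol at B3LYP-D3(BJ)/def2-SVP, 33.3 kcal/mol at B3LYP/6-31G(d), 36.3 kcal/mol at PBE0-D3(BJ)/def2-SVP, 31.8 kcal/mol at PBE0-D3(BJ)/def2-TZVP and 29.6 kcal/mol at ωB97M-V/def2-TZVP. What has each change done to the starting value? Take the first one: going from B3LYP-D3(BJ)/def2-SVP to B3LYP/6-31G(d)//B3LYP-D3(BJ)/def2-SVP, in electronic energy in the gas phase, lowers the barrier, counted from the reactant at its lowest located minimum, by 3.3 kcal/mol. Next, going from B3LYP-D3(BJ)/def2-SVP to PBE0-D3(BJ)/def2-SVP//B3LYP-D3(BJ)/def2-SVP, in electronic energy in the gas phase, moves the barrier, counted from the reactant at its lowest located minimum, by 0.3 kcal/mol, which counts as about the same. Then, going from B3LYP-D3(BJ)/def2-SVP to PBE0-D3(BJ)/def2-TZVP//B3LYP-D3(BJ)/def2-SVP, in electronic energy in the gas phase, lowers the barrier, counted from the reactant at its lowest located minimum, by 4.8 kcal/mol.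

Where does the step lead? The path ends with a reaction energy in electronic energy between the minima at the two ends of the path at ωB97M-V/def2-TZVP//B3LYP-D3(BJ)/def2-SVP in the gas phase that comes to 28.0 kcal/mol. It also has a reaction energy in electronic energy between the minima at the two ends of the path at B3LYP-D3(BJ)/def2-SVP in the gas phase that comes to 34.7 kcal/mol. The two sides show a reaction energy in electronic energy between the separate, relaxed molecules of the two sides at ωB97M-V/def2-TZVP//B3LYP-D3(BJ)/def2-SVP in the gas phase that comes to 27.9 kcal/mol. The blind forecast of 24.0 kcal/mol for the reaction energy in electronic energy between the separate, relaxed molecules of the two sides at ωB97M-V/def2-TZVP//B3LYP-D3(BJ)/def2-SVP in the gas phase was 3.9 kcal/mol too low.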